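Start with what you can read off the drawings. The dipole is `C[C:6]#[N+:2][S-:7]`. A methyl group sits on C6, C6 is joined to N2 by a triple bond, and N2 carries S7. The formal plus charge stands on N2 and the formal minus charge on S7. Beside it you have the ketone `C1C[C:4](=[O:5])C1`. Its ring has four members. The carbonyl carbon C4 has two ring methylene groups next to it and O5 as its double-bonded neighbour.

What can join to what? The dipole offers two ends, C6 and S7, and the ketone offers the two atoms of its carbonyl group, C4 and O5. You can pair them in two ways. Each pairing gives a product with a five-membered ring, drawn without formal charges.

Here is one pairing: `C[C:6]#[N+:2][S-:7].C1C[C:4](=[O:5])C1>>C[C:6]1=[N:2][S:7][C:4]2(CCC2)[O:5]1`. This is the carbon to dipole sulfur path. S7-C4 forms and C6-O5 forms, giving `C[C:6]1=[N:2][S:7][C:4]2(CCC2)[O:5]1`. O5-C4 drops to a single bond, and C6-N2 is drawn triple in the dipole and double in the product. Look at what each atom ends up with: C6 carries the methyl group, N2 and O5, while C4 carries S7, O5 and its two ring methylene groups.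

Now swap the pairing, and you get `C[C:6]#[N+:2][S-:7].C1C[C:4](=[O:5])C1>>C[C:6]1=[N:2][S:7][O:5][C:4]12CCC2`.

The carbon to dipole carbon path: this way round is one of two ways in which these two partners could add; calculation alone does not settle which way such partners take in an experiment.

Here C6-C4 forms and S7-O5 forms, giving `C[C:6]1=[N:2][S:7][O:5][C:4]12CCC2`. C4-O5 drops to a single bond, and C6-N2 is again drawn double in the product. Do you see what differs? The new ring now has a carbon-carbon link and a sulfur-oxygen link, where the other ring has a carbon-sulfur link and a carbon-oxygen link.

You need one convention before the questions: by bond order is meant the Wiberg bond order in the IAO basis, at B3LYP-D3(BJ)/def2-SVP. Now, what is open? How far have the new bonds come at each transition state? How high is each barrier? And what does each ring closure give back?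

Take the path that joins C4 to S7. Its saddle point shows lengths of 1.93 Å for C6-O5 and 2.55 Å for S7-C4 at the transition state of the carbon to dipole sulfur path. And the bond orders? C6-O5 stands at 31% of its change in bond order, and S7-C4 stands at 40% of its change in bond order.

Now turn to the other path, where the optimised structure has lengths of 1.98 Å for C6-C4 and 2.49 Å for S7-O5 at the transition state of the carbon to dipole carbon path. Again, the bond orders: C6-C4 stands at 44% of its change in bond order, and S7-O5 stands at 30% of its change in bond order. Where do these saddle points stand along their paths? The transition state is early in both paths.

Time for the energies, and here is how they are counted: the level is ωB97M-V/def2-TZVP//B3LYP-D3(BJ)/def2-SVP in the gas phase and the energies are given in electronic energy, unless something else is named; a barrier is counted from the separated molecules. How high is each barrier, then? Set the two paths side by side, and going from the carbon to dipole sulfur path to the carbon to dipole carbon path raises the barrier in electronic energy above the separated molecules at ωB97M-V/def2-TZVP//B3LYP-D3(BJ)/def2-SVP in the gas phase by 16.5 kcal/mol, from 6.4 kcal/mol to 22.9 kcal/mol.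

Which path comes out ahead? The carbon to dipole sulfur path is favoured over the carbon to dipole carbon path, of the paths computed.

What about the two products? Compare the energies of the two sides: the reaction energy in electronic energy between the separate, relaxed molecules of the two sides at ωB97M-V/def2-TZVP//B3LYP-D3(BJ)/def2-SVP in the gas phase on the carbon to dipole sulfur path, -37.8 kcal/mol, is lower than that on the carbon to dipole carbon path, -22.4 kcal/mol.

One more look at the two barriers, this time from the geometry optimisations: the barrier in electronic energy above the separated molecules at B3LYP-D3(BJ)/def2-SVP in the gas phase on the carbon to dipole sulfur path, 4.5 kcal/mol, is lower than that on the carbon to dipole carbon path, 17.5 kcal/mol.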